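Let us begin with the drawing, `CC(=O)OC[N+:4]([BH-:8](C)C)=[CH2:6]>>CC(=O)OC[N:4]([B:8](C)C)[CH3:6]`, and with what sits on the reacting atoms. On the left, B8 carries two methyl groups and H8, and it is bonded to N4. C6 is a methylene end, double-bonded to N4. What else sits on N4? An acetoxymethyl group: a methylene carbon joined to the ester oxygen of an acetate. N4 bears a formal positive charge and B8 a formal negative one.

The step drawn here, read from left to right, is a hydride shift from boron to carbon in the Lewis adduct of a borane and an imine. The step starts from the Lewis adduct of the borane and the imine, and the B-N bond stays; the saddle point and the path are computed here for that adduct alone, in the gas phase.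

Which bonds change, then? B8-H8 breaks and H8-C6 forms, and C6-N4 drops to a single bond. Where do the two ends of this shift stand relative to each other? B8 and C6 are both bonded to N4, so H8 passes between two neighbours of the same nitrogen. What is new in the product? C6 is now a methyl group on N4, B8 has three bonds and no hydrogen, and both formal charges are gone.

On geometries from B3LYP-D3(BJ)/def2-SVP throughout: electronic energies in the gas phase, with barriers from the reactant at its lowest located minimum. This step's barrier is 25.3 kcal/mol at B3LYP/def2-SVP and 25.4 kcal/mol at B3LYP-D3(BJ)/def2-SVP: it moves by +0.1 kcal/mol. In its class the 108 steps computed alike have a median move of 0.0 kcal/mol; the middle eight tenths reach from -0.5 kcal/mol to +0.6 kcal/mol: this step lies inside that span. At 0.0 kcal/mol the class's median move adds little, so the allowance matters most; the class's median added to the barrier at B3LYP/def2-SVP estimates the barrier at B3LYP-D3(BJ)/def2-SVP for a next step computed alike, 0.6 kcal/mol being the allowance: in the class itself that held for eight of ten or more of the steps. This step's own barriers, 25.3 kcal/mol at B3LYP/def2-SVP and 25.4 kcal/mol at B3LYP-D3(BJ)/def2-SVP, differ by 0.1 kcal/mol; the median puts the sum at 25.3 kcal/mol, a distance of 0.1 kcal/mol: within the allowance. This step belongs to the 108 steps counted.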